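`COC(=O)C[S:2]C.C1CC1[C:9](=[O:3])[O:8][OH:4]`

Notes to self on this step. S2 carries a methyl group and a methylene that leads to the methyl ester. C9 carries a cyclopropyl ring, the carbonyl oxygen O3 and the peroxy chain, with O8 on C9, O4 on O8 and H4 on O4. As drawn: `COC(=O)C[S:2]C.C1CC1[C:9](=[O:3])[O:8][OH:4]>>COC(=O)C[S@:2](C)=[O:4].C1CC1[C:9]([OH:3])=[O:8]`. As drawn, from left to right, this step is an oxidation of a sulfide or thiophene at sulfur by a peracid. Reading the two sides, S2-O4 and H4-O3 form, while O4-H4 and O4-O8 break. C9-O3 drops to a single bond and O8-C9 rises to a double bond.

How high should the barrier be, from the structures alone? The forecaster reasoned that the barrier would depend mainly on how nucleophilic S2 is and on how well the peracid is polarized toward heterolysis of O4-O8. The forecaster argued that the ester group would drain density from sulfur, which should raise the barrier. The forecaster thought the cyclopropyl group a mild donor that should make O4 less electrophilic and nudge the barrier up too. For the overall energy, the forecaster reasoned that a weak oxygen-oxygen single bond would be traded for a strong, polar sulfur-oxygen bond. It also expected the peracid to gain by becoming the more stable carboxylic acid. The forecaster concluded that the transfer would be strongly exothermic, and it thought the ester group would change little of that.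

Barriers are counted from the separated molecules; unless something else is named they are given in electronic energy, in the gas phase, at ωB97M-V/def2-TZVP//B3LYP-D3(BJ)/def2-SVP. The calculation gives a 14.6 kcal/mol barrier in electronic energy above the separated molecules at ωB97M-V/def2-TZVP//B3LYP-D3(BJ)/def2-SVP in the gas phase for this step. The blind forecast of 15.0 kcal/mol for the barrier in electronic energy above the separated molecules at ωB97M-V/def2-TZVP//B3LYP-D3(BJ)/def2-SVP in the gas phase lies 0.4 kcal/mol over the calculated value and counts as a hit.

Now the kind of energy. Zero-point energy is the vibrational energy that a molecule keeps even at absolute zero. With that term included, the step has a 14.7 kcal/mol barrier in electronic energy with zero-point energy above the separated molecules at ωB97M-V/def2-TZVP//B3LYP-D3(BJ)/def2-SVP in the gas phase. Enthalpy gives a 14.5 kcal/mol barrier in enthalpy above the separated molecules at ωB97M-V/def2-TZVP//B3LYP-D3(BJ)/def2-SVP in the gas phase. Free energy brings a 27.1 kcal/mol barrier in free energy (harmonic, 1 atm) above the separated molecules at ωB97M-V/def2-TZVP//B3LYP-D3(BJ)/def2-SVP in the gas phase. As a shift, going from electronic energy to free energy (harmonic, 1 atm) at B3LYP-D3(BJ)/def2-SVP in the gas phase raises the barrier, counted from the separated molecules, by 12.5 kcal/mol. Handling the low modes after Grimme gives a 28.2 kcal/mol barrier in free energy (low modes after Grimme, 1 atm) above the separated molecules at ωB97M-V/def2-TZVP//B3LYP-D3(BJ)/def2-SVP in the gas phase. Changing the standard state gives a 25.2 kcal/mol barrier in free energy (harmonic, 1 M) above the separated molecules at ωB97M-V/def2-TZVP//B3LYP-D3(BJ)/def2-SVP in the gas phase for the harmonic treatment and a 26.3 kcal/mol barrier in free energy (low modes after Grimme, 1 M) above the separated molecules at ωB97M-V/def2-TZVP//B3LYP-D3(BJ)/def2-SVP in the gas phase for the Grimme one.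

All of that counts from the separated molecules. Now the other starting point. That start gives a 21.9 kcal/mol barrier in electronic energy above the complex of the two partners at ωB97M-V/def2-TZVP//B3LYP-D3(BJ)/def2-SVP in the gas phase. Its counterpart with the Grimme treatment is a 21.8 kcal/mol barrier in free energy (low modes after Grimme, 1 M) above the complex of the two partners at ωB97M-V/def2-TZVP//B3LYP-D3(BJ)/def2-SVP in the gas phase.

Now where the step leads. The path ends with a reaction energy of -49.2 kcal/mol in electronic energy between the minima at the two ends of the path at ωB97M-V/def2-TZVP//B3LYP-D3(BJ)/def2-SVP in the gas phase. A second figure is a reaction energy of -39.0 kcal/mol in electronic energy between the minima at the two ends of the path at B3LYP-D3(BJ)/def2-SVP in the gas phase. The separated sides show a reaction energy of -43.2 kcal/mol in electronic energy between the separate, relaxed molecules of the two sides at ωB97M-V/def2-TZVP//B3LYP-D3(BJ)/def2-SVP in the gas phase. The blind forecast of -58.0 kcal/mol for the reaction energy in electronic energy between the separate, relaxed molecules of the two sides at ωB97M-V/def2-TZVP//B3LYP-D3(BJ)/def2-SVP in the gas phase lies 14.8 kcal/mol under the calculated value.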